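`[CH:4]#[N+:9][CH2-:6].N#C[C:5]1=[CH:3]CCC1`

A cyano group sits on C5 of the alkene and a single hydrogen on its neighbour C3, as drawn in `[CH:4]#[N+:9][CH2-:6].N#C[C:5]1=[CH:3]CCC1>>N#C[C@@:5]12CCC[C@@H:3]1[CH:4]=[N:9][CH2:6]2`. The step drawn here, read from left to right, is a 1,3-dipolar cycloaddition of a nitrile ylide to an alkene.

The left side holds two molecules. One is the nitrile ylide `[CH:4]#[N+:9][CH2-:6]`, a chain of three heavy atoms: C4 is a terminal carbon with one hydrogen, joined by a triple bond to N9, which bears the formal plus charge, and C6 is a methylene carbon on the other side of N9, bearing the formal minus charge. The other is the alkene `N#C[C:5]1=[CH:3]CCC1`, a cyclopentene with the cyano group on one carbon of its double bond. The right side holds one molecule, `N#C[C@@:5]12CCC[C@@H:3]1[CH:4]=[N:9][CH2:6]2`, in which two five-membered rings share an edge, and it carries no formal charges. C4-C3 forms and C6-C5 forms, and no bond is drawn as gone. C3-C5 drops to a single bond. The new ring runs through C5, C3, C4, N9 and C6. Its one carbon-nitrogen double bond lies at C4, which has the ylide's triple bond as its drawn forerunner. C5 now bears the cyano group, C3, C6 and a ring methylene. Both C3 and C5 are drawn with a defined configuration.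

The geometries come from B3LYP-D3(BJ)/def2-SVP and stay the same at both levels; electronic energies in the gas phase are used throughout; each reaction energy is taken between the separate, relaxed molecules of the two sides. The reaction energy of this step is -67.8 kcal/mol at B3LYP-D3(BJ)/def2-SVP, -63.5 kcal/mol at B3LYP-D3(BJ)/def2-TZVP: a shift of +4.3 kcal/mol. For this class (262 counted steps), the same change of level shifts the reaction energy by +4.9 kcal/mol in the median, by +4.1 kcal/mol to +5.8 kcal/mol in eight of ten; among those counted, this step lies inside that span. For a further step in this class, the estimate of the reaction energy at B3LYP-D3(BJ)/def2-TZVP is the value at B3LYP-D3(BJ)/def2-SVP plus 4.9 kcal/mol; 0.9 kcal/mol is the margin (how far that span reaches from its median); what the margin covers is the shift's spread among the counted steps, not the error of either level. For this step the rule yields -67.8 kcal/mol plus 4.9 kcal/mol, that is -62.9 kcal/mol, where B3LYP-D3(BJ)/def2-TZVP gives -63.5 kcal/mol, a gap of 0.6 kcal/mol, inside the margin. On the same geometries the more reliable ωB97M-V/def2-TZVP gives this step a reaction energy of -75.3 kcal/mol.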